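I start with the 4-bromophenyl member as drawn: `CO[C:7](=[CH2:9])[O:1][CH2:6][C:3](c1ccc(Br)cc1)=[CH2:5]>>CO[C:7]([CH2:9][CH2:5][C:3](c1ccc(Br)cc1)=[CH2:6])=[O:1]`. O1 carries C7 and C6. C7 also carries a methoxy group and the methylene end C9. C6 is a methylene bonded to C3. C3 carries the aryl ring and the methylene end C5. The partner is `CO[C:7](=[CH2:9])[O:1][CH2:6][C:3](c1ccncc1)=[CH2:5]>>CO[C:7]([CH2:9][CH2:5][C:3](c1ccncc1)=[CH2:6])=[O:1]`. Its atoms are the same, with a 4-pyridyl ring on C3 in place of the 4-bromophenyl ring.

That group is the one change. C3 gains and loses no neighbour. C5 and C6 flank it. C9-C5 forms and O1-C6 breaks. C7-O1 rises to a double bond, and C9-C7 drops to a single bond. C3-C5 drops to a single bond, and C6-C3 rises to a double bond. The reacting atoms form a ring of six atoms, a chair in both members.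

Now what one would expect from the structures. The forecaster reasoned that C9 would push electron density into the allylic part during the stretch of O1-C6. It reasoned that this part would take on some cationic character. The forecaster judged that C3 would feel this charge only weakly. It argued that the 4-pyridyl ring would drain density from C3 through its nitrogen. It judged that the 4-bromophenyl ring would be close to neutral. The forecaster expected a small extra price for the 4-pyridyl member and a slightly lower barrier for the 4-bromophenyl member.

Unless something else is named, an energy here is an electronic energy at ωB97M-V/def2-TZVP on geometries from B3LYP-D3(BJ)/def2-SVP in the gas phase and a barrier is counted from the reactant at its lowest located minimum. On the ranking of the two members: the blind forecast that the 4-bromophenyl member would have the lower barrier holds: the barrier in electronic energy above the reactant at its lowest located minimum at ωB97M-V/def2-TZVP//B3LYP-D3(BJ)/def2-SVP in the gas phase for the 4-bromophenyl member, 22.4 kcal/mol, is lower than that for the 4-pyridyl member, 23.9 kcal/mol. The blind forecast of 1.2 kcal/mol for the gap by which the 4-bromophenyl member would lie below the other, both barriers taken in electronic energy above the reactant at its lowest located minimum at ωB97M-V/def2-TZVP//B3LYP-D3(BJ)/def2-SVP in the gas phase, came out 0.3 kcal/mol too small, which counts as a hit.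

The barrier in electronic energy above the reactant at its lowest located minimum at ωB97M-V/def2-TZVP//B3LYP-D3(BJ)/def2-SVP in the gas phase of the 4-bromophenyl member lies 1.5 kcal/mol below that of the 4-pyridyl member. I also want the same pair at the level behind the geometries. The barrier in electronic energy above the reactant at its lowest located minimum at B3LYP-D3(BJ)/def2-SVP in the gas phase for the 4-bromophenyl member, 18.2 kcal/mol, is lower than that for the 4-pyridyl member, 20.5 kcal/mol.

Now I look at each saddle point. C5 is bonded to C3. My next question is C9-C5. C9-C5 at the transition state of the 4-bromophenyl member, 2.40 Å, is longer than that bond at the transition state of the 4-pyridyl member, 2.33 Å. C6 is bonded to C3 as well. I turn to O1-C6. O1-C6 at the transition state of the 4-pyridyl member, 1.77 Å, is shorter than that bond at the transition state of the 4-bromophenyl member, 1.82 Å.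

Next I ask how far each bond has come. Bond orders are Wiberg bond orders in the IAO basis, at B3LYP-D3(BJ)/def2-SVP. The two members are about the same in the share of its change in bond order that C9-C5 has made and the share of its change in bond order that O1-C6 has made, all at the transition state. The transition state is early in both members.

The step ends at the product, `C=C(CCC(=O)OC)c1ccc(Br)cc1` for the 4-bromophenyl member and `C=C(CCC(=O)OC)c1ccncc1` for the 4-pyridyl member. The reaction energy in electronic energy between the reactant and the product, each at its lowest located minimum at ωB97M-V/def2-TZVP//B3LYP-D3(BJ)/def2-SVP in the gas phase for the 4-pyridyl member, -37.2 kcal/mol, and that for the 4-bromophenyl member, -37.5 kcal/mol, are about the same.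

And the C9-C5 distance beside the barrier?

In this pair the lower barrier in electronic energy above the reactant at its lowest located minimum at ωB97M-V/def2-TZVP//B3LYP-D3(BJ)/def2-SVP in the gas phase goes with the longer C9-C5 distance at the transition state.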